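I start with the drawing: `C[C:3]1=[C:9](c2ccccc2Cl)[CH2:8]S[CH2:6]1>>C[c:3]1[c:9](-c2ccccc2Cl)[cH:8]s[cH:6]1.[H][H]`. C8 and C6 each carry a hydrogen that leaves, and both are bonded to the sulfur. C3 stands next to C6 and bears the methyl group. C9 stands next to C8 and bears the chlorophenyl group. The double bond C9-C3 joins those two substituted carbons. The ring has five atoms. Now I count the changes: H8-C8 breaks, C6-H6 breaks, H8-H6 forms. C8-C9 rises to a double bond, C3-C6 rises to a double bond, and C9-C3 drops to a single bond.

The step drawn here, read from left to right, is a loss of dihydrogen from a five-membered ring (a 1,4-elimination across the ring).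

Before any energy, I take up what a forecaster reasoned from these structures. The forecaster reasoned that the two hydrogens would start far apart. It pictured the ring pinched and both bonds to hydrogen bent inward. It argued that two strong bonds would break while only H8-H6 and the new aromatic ring would be gained. For the overall balance, the gain of the ring was expected to roughly offset the trade of bonds. The forecaster assumed the aryl group would add only a small extra benefit. It expected the step to end uphill.

Now I need a number. The level is ωB97M-V/def2-TZVP//B3LYP-D3(BJ)/def2-SVP in the gas phase, the energies are given in electronic energy and a barrier is counted from the reactant at its lowest located minimum, unless something else is named. The calculation gives a barrier of 64.4 kcal/mol at ωB97M-V/def2-TZVP//B3LYP-D3(BJ)/def2-SVP in the gas phase, in electronic energy, above the reactant at its lowest located minimum. The blind forecast of 58.0 kcal/mol for the barrier in electronic energy above the reactant at its lowest located minimum at ωB97M-V/def2-TZVP//B3LYP-D3(BJ)/def2-SVP in the gas phase turned out 6.4 kcal/mol too low.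

That figure is the bare electronic one, so I go through the other kinds in turn. Zero-point energy is the vibrational energy a molecule keeps even at absolute zero. Adding it, I write down a barrier of 59.9 kcal/mol at ωB97M-V/def2-TZVP//B3LYP-D3(BJ)/def2-SVP in the gas phase, in electronic energy with zero-point energy, above the reactant at its lowest located minimum. Enthalpy brings me to a barrier of 59.3 kcal/mol at ωB97M-V/def2-TZVP//B3LYP-D3(BJ)/def2-SVP in the gas phase, in enthalpy, above the reactant at its lowest located minimum. Free energy gives me a barrier of 61.0 kcal/mol at ωB97M-V/def2-TZVP//B3LYP-D3(BJ)/def2-SVP in the gas phase, in free energy (harmonic, 1 atm), above the reactant at its lowest located minimum. With the low modes treated differently, I get a barrier of 60.5 kcal/mol at ωB97M-V/def2-TZVP//B3LYP-D3(BJ)/def2-SVP in the gas phase, in free energy (low modes after Grimme, 1 atm), above the reactant at its lowest located minimum.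

The standard state comes next. For the harmonic treatment I note a barrier of 61.0 kcal/mol at ωB97M-V/def2-TZVP//B3LYP-D3(BJ)/def2-SVP in the gas phase, in free energy (harmonic, 1 M), above the reactant at its lowest located minimum. For the low-mode treatment I note a barrier of 60.5 kcal/mol at ωB97M-V/def2-TZVP//B3LYP-D3(BJ)/def2-SVP in the gas phase, in free energy (low modes after Grimme, 1 M), above the reactant at its lowest located minimum.

Now I keep the geometries and change the functional. On the geometries optimised at B3LYP-D3(BJ)/def2-SVP, the saddle point's and those of the minima on both sides, the barrier in electronic energy above the reactant at its lowest located minimum in the gas phase comes to 60.7 kcal/mol at B3LYP-D3(BJ)/def2-SVP, 60.2 kcal/mol at PBE0-D3(BJ)/def2-TZVP, 66.5 kcal/mol at ωB97X-D/def2-SVP and 64.4 kcal/mol at ωB97M-V/def2-TZVP. I take two of the shifts one at a time. Set against B3LYP-D3(BJ)/def2-SVP, PBE0-D3(BJ)/def2-TZVP//B3LYP-D3(BJ)/def2-SVP moves the barrier, counted from the reactant at its lowest located minimum, by 0.5 kcal/mol: the two values count as about the same; both barriers are in electronic energy in the gas phase. Set against B3LYP-D3(BJ)/def2-SVP, ωB97X-D/def2-SVP//B3LYP-D3(BJ)/def2-SVP raises the barrier, counted from the reactant at its lowest located minimum, by 5.8 kcal/mol; both barriers are in electronic energy in the gas phase.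

Last, I ask where the step leads. The first functional gives a reaction energy of 15.6 kcal/mol at B3LYP-D3(BJ)/def2-SVP in the gas phase, in electronic energy, between the minima at the two ends of the path. The home level gives a reaction energy of 16.6 kcal/mol at ωB97M-V/def2-TZVP//B3LYP-D3(BJ)/def2-SVP in the gas phase, in electronic energy, between the minima at the two ends of the path. I also record a reaction energy of 17.0 kcal/mol at ωB97M-V/def2-TZVP//B3LYP-D3(BJ)/def2-SVP in the gas phase, in electronic energy, between the separate, relaxed molecules of the two sides. The blind forecast of 6.0 kcal/mol for the reaction energy in electronic energy between the separate, relaxed molecules of the two sides at ωB97M-V/def2-TZVP//B3LYP-D3(BJ)/def2-SVP in the gas phase turned out 11.0 kcal/mol too low.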